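In the step `[Rh+2:1]<-1<-2<-3<-4([O:5]C(=[O:3])C)(<-[c-]5([c]1([c]2([c]4(C)[c]53C)C)C)C)<-[n:6]1c(C([NH:4]CC2CCCCC2)=O)c(c(O)nc1-c1ccnc[cH:7]1)O>>[Rh+2:1]<-1<-2<-3<-4<-5(<-[O:5]=C(C)[OH:3])(<-[c]6([c]4([c]1(C)[c-]2([c]63C)C)C)C)[c:7]1cnccc1-c1nc(c(c([n:6]51)C(=O)[NH:4]CC1CCCCC1)O)O`, as drawn, Rh1-C7 and H7-O3 form, and C7-H7 breaks. The step is a carbon-hydrogen cleavage at rhodium in which a bound carboxylate takes the hydrogen. In the starting complex Rh1 carries pentamethylcyclopentadienyl and acetate; N6 of the pyrimidine ring is also bonded to the metal, and the acetate holds Rh1 through O5 while its carbonyl oxygen O3 stays free. At the start C7 touches Rh1, though the drawing shows no bond. C7 belongs to the pyridine ring and carries H7, and H4 sits on the nitrogen of the amide whose carbonyl is attached to the ring carbon next to N6. The whole is a cation with one charge, computed without a counterion. Geometries and energies were obtained with OrbMol v2 (a neural network potential).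

A forecast was made from the structures, the kind of step and a remark on the starting form, without any number to go on. The forecaster took O5 as the only acetate atom on the metal, which left the carbonyl oxygen O3 free to swing toward H7, and reasoned that the contact between C7 and Rh1 meant much of the cost of opening the site and turning the aryl ring had already been paid, leaving only the hydrogen transfer through a cyclic arrangement to climb. The overall positive charge seemed to make the metal electrophilic, and the electron-poor pyridine ring seemed to make H7 acidic and to stabilise the carbanion character developing at C7, both pointing to a low barrier. Against this the forecaster set the strain of the small chelate being formed and the crowding from the methylated ring and the amide beside N6, which hindered flattening of the biaryl. The internal contacts from the hydroxyl and amide groups were judged to be mostly spectators, steadying the start only a little. The forecaster therefore settled on a low barrier, below what is usual when counting from a separated or chelated acetate. The saddle was pictured as fairly central, with the metal-carbon bond almost complete and the hydrogen roughly midway between C7 and O3.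

OrbMol v2 was fitted to ωB97M-V/def2-TZVPD, and a small network taught at that level on similar steps corrected the electronic energies. Zero-point energy is left out of the electronic energies, while a hydrogen moves in this step. The scale is gas-phase electronic energy, from the first minimum. The step requires a climb of 14.5 kcal/mol to the saddle point. One starting conformer lies behind the barrier. The barrier counts from the form with a free carboxylate arm, not from the chelate. For the barrier the forecast stood at 11.0 kcal/mol, 3.5 kcal/mol too low. The end minus the start is 0.9 kcal/mol, too little to call one the lower.

Rh1-C7 passes from 2.57 Å in the starting form to 2.20 Å at the top of the barrier and to 2.03 Å in the final form. For Rh1-C7 at the saddle point the guess came to 2.18 Å, 0.02 Å too short. C7-H7 moves from 1.08 Å in the starting form to 1.32 Å at the top of the barrier. For C7-H7 at the transition state the guess came to 1.34 Å, 0.02 Å too long. H7-O3 is 1.31 Å at the top of the barrier and 0.99 Å in the final form. The angle C7-H7-O3 is 167° at the top of the barrier, and the angle O5-Rh1-C7 is 98° at the top of the barrier. The angle N6-Rh1-C7 moves from 78° at the top of the barrier to 78° in the final form. In the final form the acetate has become acetic acid, still on Rh1 through O5, and C7 and N6 hold the metal in a chelate. At the top of the barrier Rh1-O5 stands at 2.12 Å; it is 2.07 Å in the starting form and 2.19 Å in the final form. On the amide side, H4···O5 stands at 1.9 Å at the top of the barrier, against 1.9 Å in the starting form and 2.1 Å in the final form. The earlier and later steps of the cycle were left out.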